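Here is the step on the board: `c1c2c(ccc1)CCN2C(=O)c1cc(C(F)(F)F)[c:5]([O-:2])c(C#N)c1.C[CH2:9][Br:8]>>FC(c1cc(C(N2CCc3c2cccc3)=O)cc(C#N)[c:5]1[O:2][CH2:9]C)(F)F.[Br-:8]`.

What is the forecaster's first thought on seeing these structures? The forecaster thought that this oxyanion would be an unusually weak nucleophile. It reasoned that the charge on O2 should spread into a ring bearing a cyano group, a trifluoromethyl group and an amide carbonyl. It reasoned that all three groups would withdraw electron density strongly. The forecaster expected bromide to be a good leaving group, but it judged that the step should release only a small amount of energy.

How high should the barrier be, then? The forecaster argued that the methyl group on C9 should add a small penalty. It also reasoned that the contacts holding the two partners together would be partly lost at the transition state. The forecaster concluded that the heavy withdrawal should add to what a simple phenoxide would need.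

And the geometry? The forecaster reasoned that a weak nucleophile and a small energy release should give a fairly central or slightly late transition state. It expected C9-Br8 to be stretched well beyond its normal length and O2-C9 to be much longer than in the product ether.

Now look at what you can read off the drawing yourself. C5 bears O2, with the cyano group on one ring neighbour and the trifluoromethyl group on the other. The bromoethane offers C9, which bears Br8 and a methyl group. O2-C9 forms and C9-Br8 breaks.

As drawn, the step is a halide displacement at carbon by an aryloxide.

Now you can turn to the calculation.

The source of the coordinates and energies is a neural network potential, OrbMol v2.

For everything below, counting starts at the complex of both partners, in gas-phase electronic energy, unless said otherwise.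

How high is the step? In the calculation the step has a 23.5 kcal/mol barrier. The blind forecast of 23.0 kcal/mol for the barrier lay 0.5 kcal/mol too low. The barrier belongs to a single starting conformer.

What does the saddle point look like? Around C9 the computed structure shows O2-C9-Br8 at 162° at the saddle.

Next you want to know how far the bonds have come. Wiberg bond orders and charges were taken from GFN2-xTB. The transition state carries an O2-C9 bond order of 0.35 in the transition state and a C9-Br8 bond order of 0.45. On the bond from the oxygen to the ring, the same structure shows a C5-O2 bond order of 1.35.

Take the forming bond. The product side has O2-C9 measuring 1.45 Å at the path's product end, and the saddle point has O2-C9 of length 1.97 Å at the transition state. The guess of 1.98 Å for O2-C9 ended up 0.01 Å too long.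

Now the breaking bond. The reactant side has C9-Br8 at 1.97 Å at the path's start, and the saddle point has C9-Br8 of length 2.59 Å at the saddle. The guess of 2.42 Å for C9-Br8 was 0.17 Å too short. The potential mimics ωB97M-V in def2-TZVPD.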